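`C[C@@H:6]1[CH2:4][C:8](c2c(F)c(F)c(F)c(F)c2F)=[N:7]1>>C/[CH:6]=[N:7]/[C:8](c1c(F)c(F)c(F)c(F)c1F)=[CH2:4]`

`COC(=O)[C:8]1=[N:7][C@H:6](C)[CH2:4]1>>COC(=O)[C:8](/[N:7]=[CH:6]/C)=[CH2:4]`

As drawn, from left to right, either reaction is a four-electron ring opening of a 1-azetine.

The two structures differ at one position, the group on C8: a pentafluorophenyl ring in the pentafluorophenyl member, a methoxycarbonyl group in the methoxycarbonyl member. The aryl ring bears five fluorine atoms and is attached to C8 through a ring carbon; the methoxycarbonyl group is a methyl ester attached to C8 through its carbonyl carbon. Each reactant is a four-membered ring of three carbon atoms and one nitrogen atom, with one double bond in the ring. Going round the ring in either member, C8 is double-bonded to N7, N7 is singly bonded to C6, C6 is singly bonded to C4, and C4 is singly bonded to C8. C6 is a stereocentre bearing a methyl group and a hydrogen atom, and C4 is a methylene carbon. In both members C4-C6 breaks, and no bond forms between atoms that were unbonded. C4-C8 rises to a double bond, N7-C6 rises to a double bond, and C8-N7 drops to a single bond. The changed group sits on C8, an atom that is not an end of the breaking bond but is directly bonded to C4, which is. Each product is an open chain running C4, C8, N7, C6, with a terminal methylene at C4, the methyl group on C6 and the varied group on C8.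

Both members' barriers are counted from the reactant at its lowest located minimum; the geometries come from B3LYP-D3(BJ)/def2-SVP for both kinds of energy, the harmonic frequencies from the same level; no lower barrier is named where the two lie within 1.0 kcal/mol; the numbers compared are barriers at B3LYP-D3(BJ)/def2-SVP in the gas phase; a free energy here means 298.15 K and an ideal gas at 1 atm for every molecule.

The barriers in electronic energy are 32.6 kcal/mol for the pentafluorophenyl member and 30.8 kcal/mol for the methoxycarbonyl member; the methoxycarbonyl member's is the lower by 1.8 kcal/mol.

In free energy, the pentafluorophenyl member has a barrier of 30.2 kcal/mol and the methoxycarbonyl member one of 28.6 kcal/mol: the two lie 1.6 kcal/mol apart, and the methoxycarbonyl member has the lower barrier.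

The barriers move by -2.4 kcal/mol for the pentafluorophenyl member and by -2.2 kcal/mol for the methoxycarbonyl member between electronic energy and free energy; the gap between the two, counted as the methoxycarbonyl member's barrier less the pentafluorophenyl member's, changes from -1.8 kcal/mol to -1.6 kcal/mol, by 0.2 kcal/mol.

Across 399 counted pairs of 336 reactions in this class, a gap moves by 0.3 kcal/mol in the median where a barrier moves by 1.6 kcal/mol (sizes alone), and by 0.7 kcal/mol or less in eight pairs of ten; among the 266 pairs with a called gap in electronic energy the order is the same in free energy for 251, the other way round for none and too close to call for 15; the count holds this pair too.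

As for a further pair of this class, the estimate of the gap in free energy is the gap in electronic energy, to within 0.7 kcal/mol in eight cases of ten; a single barrier is another matter: its median move, 1.6 kcal/mol, is at least twice the gap's, 0.3 kcal/mol; the 0.7 kcal/mol comes from the spread of the gaps' moves and holds nothing of the error of the harmonic treatment.

With 0.2 kcal/mol, the move of this pair's gap lies within the 0.7 kcal/mol that eight of ten keep; the order of the two holds, with the methoxycarbonyl member the lower in electronic energy as in free energy.

How often such an estimate holds was counted on some computed cases of the class; for further cases it may hold less often.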